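Take `O=[S@@:3]1[CH2:7][C:5](c2ccoc2)=[CH:6][CH2:1][O:9]1>>O=[S:3]=[O:9].c1cc([C:5](=[CH2:7])[CH:6]=[CH2:1])co1`: which bonds have to be made and broken? C7-S3 and C1-O9 break, and no pair of atoms that stands apart in the reactant has to be joined. The step drawn here, read from left to right, is a retro-hetero-Diels-Alder loss of sulfur dioxide from a sultine to a diene.

What is the reactant, then? It has a ring of six atoms, running S3, C7, C5, C6, C1, O9 and back to S3. S3 is drawn with a fixed configuration, and besides C7 and O9 it bears a doubly bound oxygen outside the ring. C7 and C1 are methylene carbons, C7 on the sulfur and C1 on the ring oxygen. C5-C6 is drawn as the double bond of the ring. C5 carries a furan ring, bound through the carbon one removed from the furan oxygen, and C6 bears one hydrogen.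

What is new on the product side? O9-S3 rises to a double bond, and S3 now bears two doubly bound oxygens in sulfur dioxide. C7-C5 rises to a double bond, C6-C1 rises to a double bond, and C5-C6 drops to a single bond, which gives a diene with methylene ends at C7 and C1 and the furan ring on C5. The reacting atoms form a ring of six atoms at the saddle point, and its shape is exo.

B3LYP-D3(BJ)/def2-SVP for energies, geometries and harmonic frequencies alike, an ideal gas at 298.15 K and 1 atm; in this class one molecule passes through the saddle point, and barriers count from the reactant at its lowest located minimum. The Gibbs free energy of activation is the electronic barrier plus the changes in zero-point energy and thermal enthalpy, plus the entropy term, which is minus the temperature times the change in entropy. In free energy the barrier of this step reads 19.0 kcal/mol, in electronic energy 21.0 kcal/mol: they differ by the correction, -2.0 kcal/mol. Taken alone the entropy term amounts to -0.3 kcal/mol; with one molecule, translation is kept and rotation nearly so, and what changes is vibration. Counted over 324 of the class's steps, the correction has a median of -1.9 kcal/mol; the middle four fifths reach from -2.3 kcal/mol to -1.2 kcal/mol; the step told here lies inside that range. On a further step of the class take 1.9 kcal/mol off the electronic barrier and keep a margin of 0.7 kcal/mol: that held in at least four of five counted steps. Tried on this step: 21.0 kcal/mol with 1.9 kcal/mol taken off comes to 19.1 kcal/mol; the calculation gives 19.0 kcal/mol: 0.1 kcal/mol off, inside the margin.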